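Look at what sits on the reacting atoms before you think about anything else. Here is the first partner, `C[CH:3]=[N+:5]=[N-:2]`. C3 carries a methyl group and one hydrogen, and it is joined to N5, which in turn is joined to the terminal N2. The second partner is `C1COC([C:1]#[CH:4])O1`, a terminal alkyne. C4 carries only a hydrogen, while C1 carries a five-membered ring with two oxygens in it, attached through the ring carbon that lies between those oxygens.

Which alkyne carbon does C3 meet? There are two answers, and each gives a path with a name. The substituted carbon at carbon path is `C[CH:3]=[N+:5]=[N-:2].C1COC([C:1]#[CH:4])O1>>C[C@@H:3]1[N:5]=[N:2][CH:4]=[C:1]1C1OCCO1`, and on it C3-C1 and N2-C4 form. The substituted carbon at nitrogen path is `C[CH:3]=[N+:5]=[N-:2].C1COC([C:1]#[CH:4])O1>>C[C@H:3]1[N:5]=[N:2][C:1](C2OCCO2)=[CH:4]1`, and on it C3-C4 and N2-C1 form. Two bonds form on each path. In both, C3-N5 drops to a single bond, and C1-C4, drawn triple, comes out double. At the transition state of either path the reacting atoms form a ring of five atoms.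

What would you forecast from these drawings alone? The forecaster thought that C3 would be the nucleophilic end of the dipole. It reasoned that the two oxygens would pull electron density out of C1 by induction, and it expected C4 to become the more electrophilic alkyne carbon. The best orbital match should then pair C3 with C4 and N2 with C1. The forecaster reasoned as well that the ring on C1 would come into direct contact with the methyl-bearing C3 on the other path; on the path that makes C3-C4, it pictured C1 meeting only the slim nitrogen terminus. It reasoned that the weak directing power of the ring would limit the split between the paths. The forecaster expected that the substituted carbon at nitrogen path would have the lower barrier, and it guessed a figure for the gap.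

One convention comes before any energy: unless something else is named, an energy here is an electronic energy at ωB97M-V/def2-TZVP on geometries from B3LYP-D3(BJ)/def2-SVP in the gas phase and a barrier is counted from the complex of the two partners. The blind forecast that the substituted carbon at nitrogen path would have the lower barrier does not hold: the barrier in electronic energy above the complex of the two partners at ωB97M-V/def2-TZVP//B3LYP-D3(BJ)/def2-SVP in the gas phase on the substituted carbon at carbon path, 15.3 kcal/mol, is lower than that on the substituted carbon at nitrogen path, 16.5 kcal/mol. The size of the gap comes next: the blind forecast of 2.0 kcal/mol for the gap by which the substituted carbon at nitrogen path would lie below the other, both barriers taken in electronic energy above the complex of the two partners at ωB97M-V/def2-TZVP//B3LYP-D3(BJ)/def2-SVP in the gas phase, came out 3.2 kcal/mol too large.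

Now walk the two paths to their saddle points, beginning with the forming bonds. The optimised structure shows C3-C1 at 2.26 Å and N2-C4 at 2.36 Å at the transition state of the substituted carbon at carbon path. How far have those bonds come? Bond orders are Wiberg bond orders in the IAO basis, at B3LYP-D3(BJ)/def2-SVP. C3-C1 has made 28% of its change in bond order at the transition state of the substituted carbon at carbon path, and N2-C4 has made 22% of its change in bond order.

Turn to the other fork, where the structure has C3-C4 at 2.24 Å and N2-C1 at 2.38 Å at the transition state of the substituted carbon at nitrogen path. And the progress there? C3-C4 has made 29% of its change in bond order, and N2-C1 has made 20% of its change in bond order. Where do these saddle points stand along their paths? The transition state is early in both paths.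

Now set the two barriers side by side. The barrier in electronic energy above the complex of the two partners at ωB97M-V/def2-TZVP//B3LYP-D3(BJ)/def2-SVP in the gas phase of the substituted carbon at carbon path lies 1.2 kcal/mol below that of the substituted carbon at nitrogen path. The substituted carbon at carbon path is favoured over the substituted carbon at nitrogen path, of the paths computed.

And the products at the two ends of the paths? The reaction energy in electronic energy between the minima at the two ends of the path at ωB97M-V/def2-TZVP//B3LYP-D3(BJ)/def2-SVP in the gas phase on the substituted carbon at nitrogen path, -57.4 kcal/mol, and that on the substituted carbon at carbon path, -57.8 kcal/mol, are about the same.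

Two more barriers let you see how the numbers hang on the method. The calculation has a 13.8 kcal/mol barrier in electronic energy above the complex of the two partners at B3LYP-D3(BJ)/def2-SVP in the gas phase on the substituted carbon at carbon path. Beside it stands a 15.5 kcal/mol barrier in electronic energy above the complex of the two partners at B3LYP-D3(BJ)/def2-SVP in the gas phase on the substituted carbon at nitrogen path.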